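The forecaster saw the drawn structures and the bonds that change, along with the level and the medium; it saw no number of the calculation, no energy and no geometry.

The reaction as drawn is `C[C:1]1=[N+:6]([O-:9])CCC1.C/[CH:5]=[CH:8]\[N+](=O)[O-]>>C[C@@:1]12CCC[N:6]1[O:9][C@@H:8]([N+](=O)[O-])[C@H:5]2C`. As drawn, from left to right, this step is a 1,3-dipolar cycloaddition of a nitrone to an alkene. Partner A is `C[C:1]1=[N+:6]([O-:9])CCC1`, which bears C1, N6 and O9, and partner B is `C/[CH:5]=[CH:8]\[N+](=O)[O-]`, which bears C5 and C8.

Partner A is a five-membered ring of one nitrogen and four carbons. C1 carries a methyl group and is joined by a double bond to N6, which bears a formal plus charge and holds O9, with its formal minus charge. Partner B is a short alkene: C5 carries a methyl group, and C8 carries the nitro group. Two bonds form, C1-C5 and O9-C8. C1-N6 drops to a single bond, and C5-C8 drops to a single bond. The product has the old ring and a second five-membered ring of C1, C5, C8, O9 and N6, and the two rings share C1 and N6. The nitro group ends up on C8, next to O9, and the methyl group of partner B ends up on C5, next to C1.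

The forecaster reasoned that the nitro group would polarise the alkene strongly. It reasoned that the two new bonds would then not form in step. The forecaster expected C1-C5 to be the more advanced bond because that bond would build charge onto the carbon bearing the nitro group. O9-C8 was expected to trail it and stay long. The forecaster thought that the groups around C1 and the methyl group on C5 would raise the barrier. It also reasoned that the cost of bringing two molecules together would belong in the barrier. The forecaster concluded that each new bond would be partly formed at a central transition state. It guessed a definite barrier, and it guessed a definite length for each of the two new bonds, with the oxygen-carbon one the longer.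

Now to the optimised structure, and to the two new bonds one at a time. Take the carbon-carbon bond, where the path gives C1-C5 at 1.56 Å at the product end of the path and C1-C5 at 2.04 Å at the transition state. The forecast of 2.15 Å for C1-C5 came out 0.11 Å too long, which counts as a hit. The bond from oxygen to carbon comes next. Its two lengths along the same path are O9-C8 at 1.36 Å at the product end of the path and O9-C8 at 2.10 Å at the transition state. The forecast of 2.45 Å for O9-C8 came out 0.35 Å too long.

How far has each bond come? By bond order is meant the Wiberg bond order in the IAO basis, by charge the IAO charge, at B3LYP-D3(BJ)/def2-SVP. For the pair that is forming, the saddle point carries a C1-C5 bond order of 0.49 at the transition state and an O9-C8 bond order of 0.35. Among the bonds the partners brought with them, the same point has a C1-N6 bond order of 1.21, a C5-C8 bond order of 1.36 and an N6-O9 bond order of 1.27. Measured against the whole path, C1-C5 has made 50% of its change in bond order, and O9-C8 has made 32% of its change in bond order. The two forming bonds have made 41% of their change in bond order on average. The calculation also reports a synchronicity of 0.78 at the transition state. The blind forecast that the transition state would be central holds: this is a central transition state. Along the path the bonds change in one stage.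

Before any energy comes in, note that energies are given in free energy (harmonic, 1 M) at ωB97M-V/def2-TZVP//B3LYP-D3(BJ)/def2-SVP in the gas phase and a barrier is counted from the separated molecules, unless something else is named. Orbitals come next, to see which way charge moves between the partners. The gap from the HOMO of partner A to the LUMO of partner B at B3LYP-D3(BJ)/def2-SVP, 3.0 eV, is smaller than the gap from the HOMO of partner B to the LUMO of partner A at B3LYP-D3(BJ)/def2-SVP, 7.7 eV. On the charge itself, partner A has given up 0.13 e of charge at the transition state, and partner B has taken up 0.13 e of charge at the transition state.

Bending each partner into its saddle-point shape has a price. The electronic distortion energy of partner A at B3LYP-D3(BJ)/def2-SVP in the gas phase, 20.9 kcal/mol, is larger than that of partner B, 16.1 kcal/mol. The 20.9 kcal/mol of electronic energy to distort partner A, the 16.1 kcal/mol of electronic energy to distort partner B and the electronic interaction energy of -29.4 kcal/mol between them add up to the barrier of 7.6 kcal/mol in electronic energy above the separated molecules at B3LYP-D3(BJ)/def2-SVP in the gas phase.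

Now for the free energy of the step as a whole. For the overall step the calculation puts down a reaction energy that comes to -14.6 kcal/mol between the separate, relaxed molecules of the two sides, in free energy (harmonic, 1 M) at ωB97M-V/def2-TZVP//B3LYP-D3(BJ)/def2-SVP in the gas phase. The climb to the saddle point comes out as a 28.5 kcal/mol barrier above the separated molecules, in free energy (harmonic, 1 M) at ωB97M-V/def2-TZVP//B3LYP-D3(BJ)/def2-SVP in the gas phase. The blind forecast of 23.0 kcal/mol for the barrier in free energy (harmonic, 1 M) above the separated molecules at ωB97M-V/def2-TZVP//B3LYP-D3(BJ)/def2-SVP in the gas phase came out 5.5 kcal/mol too low.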